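The question is how high the barrier of the step `Cc1ccc(-[c:1]2nc[cH:8][n:6][n:7]2)cc1.CO[C:9]#[CH:2]>>CO[c:9]1[cH:8]cn[c:1](-c2ccc(C)cc2)[cH:2]1.[N:6]#[N:7]` comes out at each of five levels of theory, all applied to the structures optimised at one of them.

Two bonds have to form, C1-C2 and C8-C9, and two have to break, C1-N7 and N6-C8. The six-membered ring of `Cc1ccc(-[c:1]2nc[cH:8][n:6][n:7]2)cc1` carries the methylphenyl group on C1, and C1 and C8 stand opposite each other across that ring. The two ends of the triple bond of `[CH:2]#[C:9]OC` are C2, which bears the hydrogen, and C9, which bears the methoxy group. C2 bonds to C1 and C9 bonds to C8. N6 and N7 are cut out of the ring and depart as `N#N`, and the four remaining ring atoms join C2 and C9 in the new six-membered ring of `COc1ccnc(-c2ccc(C)cc2)c1`. As drawn, from left to right, this step is a Diels-Alder reaction of a triazine or pyridazine with an alkyne in which dinitrogen leaves in the same kinetic step. From the saddle point the path followed at this level leads down to the aromatic ring and dinitrogen and passes the bicyclic adduct's geometry without stopping at a minimum.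

The saddle point and the minima on both sides were optimised at B3LYP-D3(BJ)/def2-SVP, and every other level here is a single point on those structures. How high is the barrier at the geometry's own level? What does each of the other four levels give for this saddle point? What reaction energy does each level give? And how far does each barrier stand from the one at the geometry's own level?

What follows is electronic energy at B3LYP-D3(BJ)/def2-SVP in the gas phase, with each barrier counted from the separated molecules, wherever nothing else is named. On this footing the calculation gives the step a barrier that comes to 19.6 kcal/mol in electronic energy above the separated molecules at B3LYP-D3(BJ)/def2-SVP in the gas phase. The single points open with a barrier that comes to 21.1 kcal/mol in electronic energy above the separated molecules at M06-2X/6-311+G(d,p)//B3LYP-D3(BJ)/def2-SVP in the gas phase. The next one, which keeps the functional and takes a second basis set, shows a barrier that comes to 23.2 kcal/mol in electronic energy above the separated molecules at M06-2X/def2-TZVP//B3LYP-D3(BJ)/def2-SVP in the gas phase. Back on the original basis set, a further functional yields a barrier that comes to 16.4 kcal/mol in electronic energy above the separated molecules at PBE0-D3(BJ)/def2-SVP//B3LYP-D3(BJ)/def2-SVP in the gas phase. The remaining single point has a barrier that comes to 22.8 kcal/mol in electronic energy above the separated molecules at ωB97X-D/def2-SVP//B3LYP-D3(BJ)/def2-SVP in the gas phase.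

Now the whole step, from the two reactants to the two products. The geometry's own level assigns it a reaction energy of -107.0 kcal/mol in electronic energy between the separate, relaxed molecules of the two sides at B3LYP-D3(BJ)/def2-SVP in the gas phase. The single points, in the same order, begin with a reaction energy of -108.4 kcal/mol in electronic energy between the separate, relaxed molecules of the two sides at M06-2X/6-311+G(d,p)//B3LYP-D3(BJ)/def2-SVP in the gas phase and a reaction energy of -108.6 kcal/mol in electronic energy between the separate, relaxed molecules of the two sides at M06-2X/def2-TZVP//B3LYP-D3(BJ)/def2-SVP in the gas phase. The other two bring a reaction energy of -108.5 kcal/mol in electronic energy between the separate, relaxed molecules of the two sides at PBE0-D3(BJ)/def2-SVP//B3LYP-D3(BJ)/def2-SVP in the gas phase and a reaction energy of -109.1 kcal/mol in electronic energy between the separate, relaxed molecules of the two sides at ωB97X-D/def2-SVP//B3LYP-D3(BJ)/def2-SVP in the gas phase.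

That leaves the distance of each barrier from the one at the geometry's own level, taken in the same order. To begin, with B3LYP-D3(BJ)/def2-SVP as the reference, M06-2X/6-311+G(d,p)//B3LYP-D3(BJ)/def2-SVP gives a barrier, counted from the separated molecules, that is 1.5 kcal/mol higher, in electronic energy in the gas phase. For the second basis set, with B3LYP-D3(BJ)/def2-SVP as the reference, M06-2X/def2-TZVP//B3LYP-D3(BJ)/def2-SVP gives a barrier, counted from the separated molecules, that is 3.6 kcal/mol higher, in electronic energy in the gas phase. Among the remaining single points, with B3LYP-D3(BJ)/def2-SVP as the reference, PBE0-D3(BJ)/def2-SVP//B3LYP-D3(BJ)/def2-SVP gives a barrier, counted from the separated molecules, that is 3.2 kcal/mol lower, in electronic energy in the gas phase. Finally, with B3LYP-D3(BJ)/def2-SVP as the reference, ωB97X-D/def2-SVP//B3LYP-D3(BJ)/def2-SVP gives a barrier, counted from the separated molecules, that is 3.2 kcal/mol higher, in electronic energy in the gas phase.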